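`COC(=O)[C:1]1=[C:7](Cl)[N:4](C)[C:10](=[O:2])[C:8]1=[O:6]>>COC(=O)[C:1](/[C:7](Cl)=[N:4]/C)=[C:8]=[O:6].[C-:10]#[O+:2]`

`COC(=O)[C:1]1=[C:7](F)[N:4](C)[C:10](=[O:2])[C:8]1=[O:6]>>COC(=O)[C:1](/[C:7](F)=[N:4]/C)=[C:8]=[O:6].[C-:10]#[O+:2]`

Read from left to right, both reactions drawn here are of one class: each is a loss of carbon monoxide from a pyrrole-2,3-dione to an imidoylketene.

Chlorine in the chloro member and fluorine in the fluoro member, each on C7, make the single change between the two structures. Each reactant is a five-membered ring of C1, C7, N4, C10 and C8, with a double bond between C1 and C7. C1 bears the methyl ester group and N4 a methyl group. C10 and C8 are adjacent carbonyl carbons, C10 carrying O2 and C8 carrying O6. In both reactions N4-C10 and C10-C8 break, and the drawing shows no bond that forms. The ring opens, and C10 departs with O2 as carbon monoxide. In the open chain, N4-C7 rises to a double bond, C1-C7 drops to a single bond, and C8-C1 rises to a double bond; in the carbon monoxide, C10-O2 rises to a triple bond. C7 belongs to neither breaking bond; it stands next to N4, an atom that loses its bond to C10, and two bonds from C10 itself. The halogen stays on C7 from reactant to product. Each reaction gives carbon monoxide and an imidoylketene, in which C1 carries the ester group, C8 with O6 forms the ketene end, and C7 carries the halogen.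

A gap is called only where it is larger than 1.0 kcal/mol; both media use one set of geometries, optimised in the gas phase; electronic energy and the level B3LYP-D3(BJ)/def2-SVP apply to every barrier here; the two barriers have the same kind of zero: the reactant at its lowest located minimum.

The chloro member's barrier stands at 41.3 kcal/mol and the fluoro member's at 38.6 kcal/mol in the gas phase; the fluoro member's is the lower by 2.7 kcal/mol.

In a conductor-like polarizable continuum model of toluene one finds a barrier of 44.1 kcal/mol for the chloro member and of 41.8 kcal/mol for the fluoro member: the two lie 2.3 kcal/mol apart, and the fluoro member has the lower barrier.

The change from the gas phase to the conductor-like model of toluene moves the chloro member's barrier by +2.8 kcal/mol and the fluoro member's by +3.2 kcal/mol; the fluoro member's barrier less the chloro member's makes a gap of -2.7 kcal/mol before the change and of -2.3 kcal/mol after, a move of 0.4 kcal/mol.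

Taking the counted pairs of the class together, 252 pairs of 158 reactions, the same change of medium moves a barrier by 2.8 kcal/mol in the median and a pair's gap by 0.3 kcal/mol, sizes without sign; eight of ten gaps move by 0.7 kcal/mol or less; where the gap is called in the gas phase, in 186 pairs, the order holds in the conductor-like model of toluene in 181, turns in none and is too close to call in 5; this pair is one of those counted.

Should a further pair of this class come up, take the gap in the gas phase as the estimate of the gap in the conductor-like model of toluene, usually to within 0.7 kcal/mol; a barrier by itself moves by 2.8 kcal/mol in the median, at least twice as far as a gap (0.3 kcal/mol); the 0.7 kcal/mol comes from the spread of the gaps' moves and says nothing of the error of the continuum model.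

Worked on this pair: a move of 0.4 kcal/mol, within the allowance of 0.7 kcal/mol; and the order stands: the lower barrier is the fluoro member's in the gas phase and in the conductor-like model of toluene.

How often such an estimate holds was counted on some computed cases of the class; for further cases it may hold less often.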